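`C[c:1]1[o:8][cH:5][n:7][cH:6]1`

Three bonds are made or broken in this ring opening: C1-H6 forms, while C6-H6 breaks and C1-O8 breaks. The hydrogen H6 moves from C6 to the neighbouring ring carbon C1, the oxygen O8 leaves C1, and the five-membered ring of `Cc1cnco1` opens to the chain `CC=C=NC=O`; written with labels, the step is `C[c:1]1[o:8][cH:5][n:7][cH:6]1>>C[CH:1]=[C:6]=[N:7][CH:5]=[O:8]`.

The case pairs this compound with `C[c:1]1[cH:6][n:7][c:5](N)[o:8]1`, which gives `C[CH:1]=[C:6]=[N:7][C:5](N)=[O:8]`. The single change is at C5, where a hydrogen is replaced by an amino group. C5 makes and breaks no bond as drawn. It is bonded to O8 and to N7, and O8 is one end of the breaking bond C1-O8. What does a group at that distance do to the barrier? How far has each of the three bonds come at the saddle point of either member, and where does charge collect?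

For the energies, the level is ωB97M-V/def2-TZVP//B3LYP-D3(BJ)/def2-SVP in the gas phase and the energies are given in electronic energy, unless something else is named; a barrier is counted from the minimum at the reactant end of the path. According to the calculation, from the hydrogen member to the amino member the barrier in electronic energy above the minimum at the reactant end of the path at ωB97M-V/def2-TZVP//B3LYP-D3(BJ)/def2-SVP in the gas phase goes down by 11.4 kcal/mol, from 83.7 kcal/mol to 72.3 kcal/mol.

The substituent stands next to O8. The bond to ask about at the outset is C1-O8. For what is said below on charges and on the progress of bonds, bond orders are Wiberg bond orders in the IAO basis and charges are IAO charges, at B3LYP-D3(BJ)/def2-SVP. The optimised saddle point has C1-O8 measuring 3.00 Å at the transition state of the hydrogen member, and its counterpart has C1-O8 measuring 3.03 Å at the transition state of the amino member. Within the hydrogen member, C1-O8 is further along than C1-H6 at the transition state of the hydrogen member, and at the transition state of the hydrogen member, C1-O8 is further along than C6-H6. Within the amino member, at the transition state of the amino member, C1-H6 is less advanced than C1-O8, and C1-O8 is further along than C6-H6 at the transition state of the amino member.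

Next comes the migrating hydrogen. In the parent compound, C6-H6 at the transition state of the hydrogen member, 1.20 Å, is shorter than C1-H6, 1.54 Å. In the substituted compound, C1-H6 at the transition state of the amino member, 1.55 Å, is longer than C6-H6, 1.20 Å. Set side by side, the two members are about the same in the C1-H6 distance, the C6-H6 distance, the charge on H6 and the charge on C6, all at the transition state. As to the place of the saddle point on the path, the transition state is central in both members.

The two ends of the opened bond remain. At the carbon end, the charge on C1 at the transition state of the amino member, -0.05 e, is more negative than that at the transition state of the hydrogen member, -0.01 e. At the oxygen end, the charge on O8 at the transition state of the amino member, -0.53 e, is more negative than that at the transition state of the hydrogen member, -0.46 e.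

The end of the step is also part of the comparison: the reaction energy in electronic energy between the minima at the two ends of the path at ωB97M-V/def2-TZVP//B3LYP-D3(BJ)/def2-SVP in the gas phase for the amino member, 16.6 kcal/mol, is lower than that for the hydrogen member, 30.2 kcal/mol.

Which charge at the transition state goes along with the barrier in this pair? In this pair the lower barrier in electronic energy above the minimum at the reactant end of the path at ωB97M-V/def2-TZVP//B3LYP-D3(BJ)/def2-SVP in the gas phase goes with the more negative charge on O8 at the transition state.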